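`COC(OC)[C:1]1=[CH:2][CH2:4][C:3](=[O:9])[CH2:6]1`

The dimethoxymethyl group sits on C1, one end of the ring's double bond to C2. C2 carries a single hydrogen. C4 and C6 are plain methylene carbons, and each is bonded to the carbonyl carbon C3, which holds O9. The ring of `COC(OC)[C:1]1=[CH:2][CH2:4][C:3](=[O:9])[CH2:6]1` has five atoms. In this step C4-C3 and C6-C3 break. C4-C2 and C1-C6 rise to double bonds, and C2-C1 drops to a single bond. What stays behind is the diene `C=CC(=C)C(OC)OC`, and the carbonyl fragment leaves as carbon monoxide.

The forecaster pictured one concerted cheletropic extrusion with no intermediate. The forecaster reasoned that the substituent stands away from the breaking bonds, so it should offer the saddle point no strong help. It reasoned that a saturated carbon insulates the two ether oxygens from the pi system. The barrier should then stay close to that of the unsubstituted parent ring. The forecaster argued that bond breaking must come first, and that the gain from the carbon-oxygen triple bond and the diene conjugation would arrive only afterwards. For the overall balance, the forecaster weighed two lost carbon-carbon single bonds against a carbonyl turned into a triple bond, a new carbon-carbon double bond and diene conjugation. It concluded that the electronic energy should come out uphill.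

Now the energies. Energies are given in electronic energy at ωB97M-V/def2-TZVP//B3LYP-D3(BJ)/def2-SVP in the gas phase, unless something else is named, and a barrier is counted from the reactant at its lowest located minimum. The calculation finds a 56.2 kcal/mol barrier in electronic energy above the reactant at its lowest located minimum at ωB97M-V/def2-TZVP//B3LYP-D3(BJ)/def2-SVP in the gas phase for this extrusion. As to the climb, the blind forecast of 47.0 kcal/mol for the barrier in electronic energy above the reactant at its lowest located minimum at ωB97M-V/def2-TZVP//B3LYP-D3(BJ)/def2-SVP in the gas phase came out 9.2 kcal/mol too low.

Zero-point energy is the vibrational energy that a molecule keeps even at absolute zero. With that term included, the extrusion shows a 53.8 kcal/mol barrier in electronic energy with zero-point energy above the reactant at its lowest located minimum at ωB97M-V/def2-TZVP//B3LYP-D3(BJ)/def2-SVP in the gas phase. Next comes a 54.2 kcal/mol barrier in enthalpy above the reactant at its lowest located minimum at ωB97M-V/def2-TZVP//B3LYP-D3(BJ)/def2-SVP in the gas phase. The free-energy stage opens with a 53.1 kcal/mol barrier in free energy (harmonic, 1 atm) above the reactant at its lowest located minimum at ωB97M-V/def2-TZVP//B3LYP-D3(BJ)/def2-SVP in the gas phase. Treating the low modes differently gives a 53.3 kcal/mol barrier in free energy (low modes after Grimme, 1 atm) above the reactant at its lowest located minimum at ωB97M-V/def2-TZVP//B3LYP-D3(BJ)/def2-SVP in the gas phase. Changing the standard state gives a 53.1 kcal/mol barrier in free energy (harmonic, 1 M) above the reactant at its lowest located minimum at ωB97M-V/def2-TZVP//B3LYP-D3(BJ)/def2-SVP in the gas phase and a 53.3 kcal/mol barrier in free energy (low modes after Grimme, 1 M) above the reactant at its lowest located minimum at ωB97M-V/def2-TZVP//B3LYP-D3(BJ)/def2-SVP in the gas phase.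

That leaves the end of the step, the diene and carbon monoxide apart from each other. Here the calculation places a reaction energy of 27.7 kcal/mol in electronic energy between the separate, relaxed molecules of the two sides at ωB97M-V/def2-TZVP//B3LYP-D3(BJ)/def2-SVP in the gas phase. The blind forecast of 15.0 kcal/mol for the reaction energy in electronic energy between the separate, relaxed molecules of the two sides at ωB97M-V/def2-TZVP//B3LYP-D3(BJ)/def2-SVP in the gas phase came out 12.7 kcal/mol too low.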